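`CC[CH:9]=[N+:1]=[N-:5].COC(OC)[C:3]#[CH:4]`

How does this diazo compound come to join this alkyne, and what does the calculation say about the way there?

Start with the ring of five atoms in which the bonds change: C9, N1, N5, C4 and C3. Here is the reaction as drawn, with those atoms labelled: `CC[CH:9]=[N+:1]=[N-:5].COC(OC)[C:3]#[CH:4]>>CC[C@H:9]1[N:1]=[N:5][CH:4]=[C:3]1C(OC)OC`. As drawn, from left to right, this step is a 1,3-dipolar cycloaddition of a diazo compound to an alkyne.

On the left, C9 carries an ethyl group and one hydrogen, and it is joined to N1 by a double bond. N1 bears the formal plus charge, and N5, at the end of the chain, bears the formal minus charge. In the other partner, C3 and C4 are joined by a triple bond. C3 carries the dimethoxymethyl group, and C4 carries one hydrogen.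

Now read across the arrow and count what the drawing demands. Two bonds form: C9-C3 and N5-C4. Each new bond joins an end of the chain C9, N1, N5 to an end of the alkyne unit, so a ring closes. The chain brings three of the ring atoms, and the alkyne unit brings two. C9-N1 drops to a single bond. C3-C4 is a triple bond on the left and a double bond on the right. In the drawn ring, N1 and N5 are joined by a double bond, C4 keeps its hydrogen, and C3 keeps the dimethoxymethyl group. The ethyl group and the dimethoxymethyl group stand outside the ring.

Let us follow these atoms along the path. One convention serves for the numbers ahead: the setting, unless another is named: electronic energy, B3LYP-D3(BJ)/def2-SVP, the gas phase, with a barrier measured from the complex of the two partners. The bond orders are of Wiberg's kind, in the IAO basis. Along the path the bonds change in one stage.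

Watch C9-C3 and N5-C4 now: the point at 3% of the stretch of the path in which the bonds change has an electronic energy at B3LYP-D3(BJ)/def2-SVP in the gas phase of 8.2 kcal/mol above the complex of the two partners, with 2.64 Å for C9-C3 (bond order 0.06), 2.65 Å for N5-C4 (0.06).

Where does the transition state lie? The transition state is reached at 33% of the stretch of the path in which the bonds change. Judged by how far the bond changes have come at the transition state, 25% on average (under 40% early, over 60% late), the transition state is early; the per cent of the stretch says where it lies on the way, which is another measure.

How high is the barrier to that transition state? The path shows a barrier that comes to 14.1 kcal/mol in electronic energy above the complex of the two partners at B3LYP-D3(BJ)/def2-SVP in the gas phase. Beside it stands a barrier that comes to 15.4 kcal/mol in electronic energy above the complex of the two partners at ωB97M-V/def2-TZVP//B3LYP-D3(BJ)/def2-SVP in the gas phase.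

Now return to C9-C3 and N5-C4: the point at 74% of the stretch of the path in which the bonds change has an electronic energy at B3LYP-D3(BJ)/def2-SVP in the gas phase of 15.5 kcal/mol below the complex of the two partners, with 1.74 Å for C9-C3 (bond order 0.86), 1.88 Å for N5-C4 (0.77).

The path goes on beyond the point at 74% of that stretch: the energy there is still 38.7 kcal/mol above the minimum at the product end of the path. The calculation finds a reaction energy of -54.2 kcal/mol in electronic energy between the minima at the two ends of the path at B3LYP-D3(BJ)/def2-SVP in the gas phase.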